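How much does the barrier of this step depend on the level of theory I pick?

Start with the bonds, and with the step as drawn: `CC(=O)/[CH:1]=[N+:3](/C)[O-:8].CO[C:2](C)=[CH2:7]>>CO[C@:2]1(C)[O:8][N:3](C)[C@H:1](C(C)=O)[CH2:7]1`. Two new bonds have to be made, C1-C7 and O8-C2. No sigma framework has to come apart outright; C1-N3 drops to a single bond, and C7-C2 drops to a single bond. Look at the atoms involved. C1 carries the acetyl group, N3 a methyl group and the formal positive charge, and O8 the formal negative charge. On the other partner, C2 carries the methoxy and methyl groups, and C7 is the methylene end. C7 is joined to C1 and O8 to C2, so a five-membered ring closes in the product.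

The step drawn here, read from left to right, is a 1,3-dipolar cycloaddition of a nitrone to an alkene.

The saddle point and the minima on both sides were optimised at B3LYP-D3(BJ)/def2-SVP, and each other level is a single point on those geometries. At the saddle point the reacting atoms form a ring of five atoms, in the endo arrangement, with the carbonyl of the acetyl group s-trans to the reacting C1-N3 double bond.

So your question becomes two. What separates each other level from the geometry's own level, and what value does the barrier take at each?

For the energies, what follows is electronic energy at B3LYP-D3(BJ)/def2-SVP in the gas phase, with each barrier counted from the separated molecules, wherever nothing else is named.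

Begin with a change of basis set: set against B3LYP-D3(BJ)/def2-SVP, B3LYP-D3(BJ)/6-31G(d)//B3LYP-D3(BJ)/def2-SVP moves the barrier, counted from the separated molecules, by 0.0 kcal/mol: the two values count as about the same; both barriers are in electronic energy in the gas phase. Keep that basis set and take another functional: set against B3LYP-D3(BJ)/def2-SVP, M06-2X/6-31G(d)//B3LYP-D3(BJ)/def2-SVP raises the barrier, counted from the separated molecules, by 1.8 kcal/mol; both barriers are in electronic energy in the gas phase. Return to the basis set of the geometry with a third functional: set against B3LYP-D3(BJ)/def2-SVP, PBE0-D3(BJ)/def2-SVP//B3LYP-D3(BJ)/def2-SVP moves the barrier, counted from the separated molecules, by 0.4 kcal/mol: the two values count as about the same; both barriers are in electronic energy in the gas phase.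

Now the barriers themselves, in the same order. Level after level on the same structures (the saddle point and the minima on both sides, from B3LYP-D3(BJ)/def2-SVP), the barrier in electronic energy above the separated molecules in the gas phase reads 9.2 kcal/mol at B3LYP-D3(BJ)/def2-SVP, 9.2 kcal/mol at B3LYP-D3(BJ)/6-31G(d), 11.0 kcal/mol at M06-2X/6-31G(d) and 8.8 kcal/mol at PBE0-D3(BJ)/def2-SVP.

You can ask the same of the other end of the step, the relaxed product against the separated reactants. The geometry's own level assigns the step a -30.5 kcal/mol reaction energy between the separate, relaxed molecules of the two sides, in electronic energy at B3LYP-D3(BJ)/def2-SVP in the gas phase. The change of basis set brings a -31.5 kcal/mol reaction energy between the separate, relaxed molecules of the two sides, in electronic energy at B3LYP-D3(BJ)/6-31G(d)//B3LYP-D3(BJ)/def2-SVP in the gas phase. The second functional, on that basis set, brings a -41.7 kcal/mol reaction energy between the separate, relaxed molecules of the two sides, in electronic energy at M06-2X/6-31G(d)//B3LYP-D3(BJ)/def2-SVP in the gas phase. The third functional brings a -37.5 kcal/mol reaction energy between the separate, relaxed molecules of the two sides, in electronic energy at PBE0-D3(BJ)/def2-SVP//B3LYP-D3(BJ)/def2-SVP in the gas phase. Endo and exo go by the alkene's methyl group here, and not by its ether group. Outside that comparison, ωB97M-V/def2-TZVP, which benchmarks usually find more accurate, gives this step a barrier of 14.5 kcal/mol and a reaction energy of -36.4 kcal/mol on the same geometries.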